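Seeing the two structures, the forecaster thought of the three-membered ring before anything else. The forecaster reasoned that the ring double bond stores a great deal of energy and that turning its two trigonal carbons into tetrahedral ones would release it. From that it expected a reaction that gives off a lot of heat, and it expected a transition state that comes early, with both new bonds still long. The forecaster judged the methoxy group to be a small electronic influence, and it reasoned that from the meta position the group would not conjugate with the reacting unit. The aryl ring should, in the forecaster's view, stabilise the reacting unit a little and slow the addition somewhat. On the two new bonds, the forecaster argued that the carbon end would bind more tightly at the saddle point than the oxygen end, and it expected the bond to carbon to be the shorter of the two. The forecaster pictured the oxygen end as repelled by the alkene. For the barrier counted from the complex, the forecaster expected a low value.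

Now my own reading of the drawings, to keep the labels straight. To fix the names: partner A is `COc1cccc([C:1]#[N+:9][O-:7])c1`, which bears C1, O7 and N9, and partner B is `[CH:6]1=[CH:5]C1`, which bears C5 and C6. In the drawn structures C1 carries the aryl ring and is triply bonded to N9, and N9 carries O7. C5 and C6 are the two ends of the double bond in the three-membered ring, and the ring methylene joins them. C1-C5 forms and O7-C6 forms. The product therefore has a five-membered ring holding C1, N9, O7, C6 and C5, fused to the three-membered ring along C5-C6. The whole change is `COc1cccc([C:1]#[N+:9][O-:7])c1.C1[CH:5]=[CH:6]1>>COc1cccc([C:1]2=[N:9][O:7][C@@H:6]3C[C@H:5]23)c1`. At the saddle point the reacting atoms make a ring of five atoms.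

Geometry comes next, taken bond by bond. For the carbon end, the optimised saddle point has a C1-C5 distance of 2.27 Å at the transition state. On that distance, the forecast of 2.22 Å for C1-C5 came out 0.05 Å too short, which counts as a hit. For reference, the finished bond shows a C1-C5 distance of 1.49 Å at the product end of the path. At the oxygen end the calculation finds an O7-C6 distance of 2.42 Å at the transition state. The forecast of 2.45 Å for O7-C6 came out 0.03 Å too long, which counts as a hit. The finished ring has an O7-C6 distance of 1.41 Å at the product end of the path.

How far along are the bonds at this point? A note on terms: by bond order is meant the Wiberg bond order in the IAO basis, by charge the IAO charge, at B3LYP-D3(BJ)/def2-SVP. The two contacts carry a bond order of 0.24 for C1-C5 at the transition state and a bond order of 0.18 for O7-C6. Among the bonds already present, I note a bond order of 2.10 for C1-N9, a bond order of 1.70 for C5-C6 and a bond order of 1.43 for N9-O7. As a percentage, on average the two forming bonds stand at 20% of their change in bond order. Regarding the place of the saddle point on the path: the blind forecast that the transition state would be early holds: the saddle point is early. As for the course of the path, along the path the bonds change in one stage, and the calculation attaches a synchronicity of 0.87 at the transition state.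

Energies close the notes. Convention for these: what follows is enthalpy at ωB97M-V/def2-TZVP on geometries from B3LYP-D3(BJ)/def2-SVP in the gas phase wherever nothing else is named, with each barrier counted from the complex of the two partners. Between the two ends the computed path has a -70.2 kcal/mol reaction energy in enthalpy between the minima at the two ends of the path at ωB97M-V/def2-TZVP//B3LYP-D3(BJ)/def2-SVP in the gas phase. The climb to the saddle point is a barrier in enthalpy above the complex of the two partners at ωB97M-V/def2-TZVP//B3LYP-D3(BJ)/def2-SVP in the gas phase that comes to 12.1 kcal/mol. For the height, the blind forecast of 8.5 kcal/mol for the barrier in enthalpy above the complex of the two partners at ωB97M-V/def2-TZVP//B3LYP-D3(BJ)/def2-SVP in the gas phase came out 3.6 kcal/mol too low.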